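`C/[N+:6]([CH2-:9])=[CH:3]\c1ccc(F)cc1.OC[C:7]#[CH:2]`

Take nothing on trust, and start with what can be counted. The ring in question holds N6, C9, C2, C7 and C3, five atoms in the product as drawn. Read it round: N6 is joined to C9, C9 to C2, C2 to C7, C7 to C3, and C3 to N6. Does the drawing really say that? Check it against the reaction itself, `C/[N+:6]([CH2-:9])=[CH:3]\c1ccc(F)cc1.OC[C:7]#[CH:2]>>C[N:6]1[CH2:9][CH:2]=[C:7](CO)[C@H:3]1c1ccc(F)cc1`.

As drawn, from left to right, this step is a 1,3-dipolar cycloaddition of an azomethine ylide to an alkyne.

On the left, the ylide `C/[N+:6]([CH2-:9])=[CH:3]\c1ccc(F)cc1` has a formal positive charge on N6 and a formal negative charge on the methylene end C9, and C3, which carries the fluorophenyl ring, is double-bonded to N6. The alkyne `OC[C:7]#[CH:2]` has C2 and C7 joined by a triple bond, with a hydrogen on C2 and the hydroxymethyl group on C7. Now the right side. Two bonds form, C3-C7 and C9-C2. C3-N6 drops to a single bond. C7 and C2 are joined by a double bond in the product, and that product carries no formal charges. The methyl group stays on N6, the fluorophenyl ring stays on C3, the hydroxymethyl group stays on C7, and C2 keeps its hydrogen.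

The drawing stops there; energies and distances belong to the calculation. Every figure below stands in the setting, unless another is named: electronic energy, B3LYP-D3(BJ)/def2-SVP, the gas phase, with a barrier measured from the complex of the two partners. And by bond order is meant the Wiberg bond order in the IAO basis.

Take C3 and C7, and C9 and C2: how far apart are they at the opening of the stretch in which the bonds change? Once 1% of the stretch of the path in which the bonds change lies behind, the electronic energy at B3LYP-D3(BJ)/def2-SVP in the gas phase has come to 1.1 kcal/mol above the complex of the two partners; C3-C7 measures 2.81 Å (bond order 0.07), C9-C2 measures 2.74 Å (0.09).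

Where does the transition state lie? 22% of the stretch of the path in which the bonds change lies before the transition state.

And how high is that saddle point? The climb comes out as a barrier of 2.4 kcal/mol at B3LYP-D3(BJ)/def2-SVP in the gas phase, in electronic energy, above the complex of the two partners, beside a barrier of 2.8 kcal/mol at ωB97M-V/def2-TZVP//B3LYP-D3(BJ)/def2-SVP in the gas phase, in electronic energy, above the complex of the two partners.

How far have the two forming bonds come at that saddle point? The two forming bonds have made 17% of their change in bond order at the transition state, on average: by that measure (under 40% early, over 60% late) it is early; where it lies on the way, in per cent of the stretch, is another measure. The path has a single stage.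

What do C3-C7 and C9-C2 measure once the transition state lies well behind? Once 74% of the stretch of the path in which the bonds change lies behind, the electronic energy at B3LYP-D3(BJ)/def2-SVP in the gas phase has come to 35.4 kcal/mol below the complex of the two partners; C3-C7 measures 1.98 Å (bond order 0.72), C9-C2 measures 1.66 Å (0.91).

Note that the point at 74% of that stretch is not the path's end: its energy stands 42.6 kcal/mol above the minimum at the product end of the path. The calculation gives a reaction energy of -78.0 kcal/mol at B3LYP-D3(BJ)/def2-SVP in the gas phase, in electronic energy, between the minima at the two ends of the path.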